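This case concerns one pair of starting structures and four rival paths. The dipole `c1ccc([N+:1](=[CH2:6])[O-:3])cc1` carries a phenyl ring on N1, with O3 and the methylene carbon C6 as its two ends. The alkene `C1CC1[CH:7]=[CH2:5]` carries a cyclopropyl group on C7, with C5 as its methylene end. All four paths join the two molecules at both ends of the dipole, and at each transition state the reacting atoms form a ring of five atoms. What differs is the pairing of the ends and the name of the transition state, endo or exo.

Where the substituted carbon goes to oxygen, C6-C5 and O3-C7 form: `c1ccc([N+:1](=[CH2:6])[O-:3])cc1.C1CC1[CH:7]=[CH2:5]>>c1ccc([N:1]2[CH2:6][CH2:5][C@H:7](C3CC3)[O:3]2)cc1`. Here the cyclopropyl group ends up on the ring carbon bonded to O3. Where the substituted carbon goes to carbon, C6-C7 and O3-C5 form: `c1ccc([N+:1](=[CH2:6])[O-:3])cc1.C1CC1[CH:7]=[CH2:5]>>c1ccc([N:1]2[CH2:6][C@H:7](C3CC3)[CH2:5][O:3]2)cc1`. There the cyclopropyl group stands on the ring carbon between two methylene groups. Each pairing comes in an endo and an exo form, which gives the four names: the exo substituted carbon at oxygen path, the endo substituted carbon at carbon path, the endo substituted carbon at oxygen path and the exo substituted carbon at carbon path. On each of them C6-N1 drops to a single bond, as does the alkene bond between C5 and C7.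

To describe the bonds and atoms along the way, by bond order is meant the Wiberg bond order in the IAO basis, by charge the IAO charge, at B3LYP-D3(BJ)/def2-SVP. Three questions stand open. How far have the two new bonds come at each transition state? How high is each barrier? And what, among the properties of these transition states and products, goes along with the barrier?

Consider the new bonds path by path. In the calculation, C6-C5 has made 39% of its change in bond order at the transition state of the exo substituted carbon at oxygen path, and O3-C7 has made 27% of its change in bond order. Next, C6-C7 has made 39% of its change in bond order at the transition state of the endo substituted carbon at carbon path, and O3-C5 has made 33% of its change in bond order. The optimised structures of the other two paths continue the account: C6-C5 has made 39% of its change in bond order at the transition state of the endo substituted carbon at oxygen path, and O3-C7 has made 28% of its change in bond order. For the fourth path, C6-C7 has made 39% of its change in bond order at the transition state of the exo substituted carbon at carbon path, and O3-C5 has made 35% of its change in bond order. At the transition state of the exo substituted carbon at carbon path, C6-C7 and O3-C5 are about equally far along. The transition state is early in all four paths.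

The question of height comes next: unless the sentence names something else, read every energy as electronic energy at ωB97M-V/def2-TZVP on geometries from B3LYP-D3(BJ)/def2-SVP in the gas phase and every barrier as measured from the separated molecules. The calculation gives an 8.6 kcal/mol barrier in electronic energy above the separated molecules at ωB97M-V/def2-TZVP//B3LYP-D3(BJ)/def2-SVP in the gas phase on the exo substituted carbon at oxygen path. Beside it stands a 10.7 kcal/mol barrier in electronic energy above the separated molecules at ωB97M-V/def2-TZVP//B3LYP-D3(BJ)/def2-SVP in the gas phase on the endo substituted carbon at carbon path. The third path has a 9.9 kcal/mol barrier in electronic energy above the separated molecules at ωB97M-V/def2-TZVP//B3LYP-D3(BJ)/def2-SVP in the gas phase on the endo substituted carbon at oxygen path. The fourth path has an 11.4 kcal/mol barrier in electronic energy above the separated molecules at ωB97M-V/def2-TZVP//B3LYP-D3(BJ)/def2-SVP in the gas phase on the exo substituted carbon at carbon path. The four barriers cover a range of 2.8 kcal/mol between the lowest and the highest value of the barrier in electronic energy above the separated molecules at ωB97M-V/def2-TZVP//B3LYP-D3(BJ)/def2-SVP in the gas phase in the series.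

Set side by side, the exo substituted carbon at oxygen path is favoured over the endo substituted carbon at oxygen path, of the paths computed. Within that same pair, from the endo substituted carbon at oxygen path to the exo substituted carbon at oxygen path the barrier in electronic energy above the separated molecules at ωB97M-V/def2-TZVP//B3LYP-D3(BJ)/def2-SVP in the gas phase goes down by 1.3 kcal/mol, from 9.9 kcal/mol to 8.6 kcal/mol. Between the two exo paths, the barrier in electronic energy above the separated molecules at ωB97M-V/def2-TZVP//B3LYP-D3(BJ)/def2-SVP in the gas phase on the exo substituted carbon at carbon path, 11.4 kcal/mol, is higher than that on the exo substituted carbon at oxygen path, 8.6 kcal/mol. For the two endo paths, the barrier in electronic energy above the separated molecules at ωB97M-V/def2-TZVP//B3LYP-D3(BJ)/def2-SVP in the gas phase on the endo substituted carbon at carbon path, 10.7 kcal/mol, and that on the endo substituted carbon at oxygen path, 9.9 kcal/mol, are about the same.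

What distinguishes the four transition states? One place to look is the pair of alkene carbons. The calculation assigns a charge of -0.31 e on C5 at the transition state of the exo substituted carbon at oxygen path and a charge of -0.07 e on C7. The corresponding atoms elsewhere carry a charge of -0.15 e on C7 at the transition state of the endo substituted carbon at carbon path and a charge of -0.23 e on C5. The third structure has a charge of -0.32 e on C5 at the transition state of the endo substituted carbon at oxygen path and a charge of -0.07 e on C7. The fourth has a charge of -0.16 e on C7 at the transition state of the exo substituted carbon at carbon path and a charge of -0.22 e on C5. At the oxygen end of the dipole, in rising order of the charge on O3 at the transition state: the exo substituted carbon at oxygen path, -0.48 e, and the endo substituted carbon at oxygen path, -0.47 e, about the same; the endo substituted carbon at carbon path, -0.44 e, and the exo substituted carbon at carbon path, -0.44 e, about the same.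

Does the charge on O3 go along with the barrier here?

Among the four paths, in every pair that differs in both, the lower barrier in electronic energy above the separated molecules at ωB97M-V/def2-TZVP//B3LYP-D3(BJ)/def2-SVP in the gas phase goes with the more negative charge on O3 at the transition state; in one further pair the barrier differs though that charge does not.

The reaction energies come next. In rising order of the reaction energy in electronic energy between the separate, relaxed molecules of the two sides at ωB97M-V/def2-TZVP//B3LYP-D3(BJ)/def2-SVP in the gas phase: the exo substituted carbon at oxygen path, -40.3 kcal/mol, and the endo substituted carbon at oxygen path, -39.8 kcal/mol, about the same; the endo substituted carbon at carbon path, -38.1 kcal/mol, and the exo substituted carbon at carbon path, -37.7 kcal/mol, about the same.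

Does the reaction energy go along with the barrier here?

Among the four paths, in every pair that differs in both, the lower barrier in electronic energy above the separated molecules at ωB97M-V/def2-TZVP//B3LYP-D3(BJ)/def2-SVP in the gas phase goes with the lower reaction energy between the separate, relaxed molecules of the two sides; in one further pair the barrier differs though the reaction energy does not.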